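Let us begin with what the two paths share. On the board stand the same two molecules, `[S-:5][N+:2]#[C:6]c1ccccc1` and `C[C:9]1=[CH:3]C1`. One partner is a chain of three atoms on a phenyl ring: C6 carries the phenyl group, a triple bond joins C6 to N2, and N2 carries S5, with a formal plus on nitrogen and a formal minus on sulfur. The other partner is a three-membered ring holding a double bond, with a methyl group on one alkene carbon. We label that methyl-bearing carbon C9; the alkene carbon with a hydrogen on it is C3, and a methylene group closes the ring.

The two ends of the chain, C6 and S5, have to bond to the two ends of the double bond, C3 and C9. Two bonds form on either path. C3-C9 drops to a single bond on both, and C6-N2 is drawn triple on the left and double on the right. Each product holds a five-membered ring fused to the three-membered ring. In each of them the phenyl group stays on C6, and N2 stands between C6 and S5.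

The fork lies in which end goes to which carbon. One pairing gives `c1ccc([C:6]#[N+:2][S-:5])cc1.C[C:9]1=[CH:3]C1>>C[C@@:9]12C[C@@H:3]1[C:6](c1ccccc1)=[N:2][S:5]2`. Here C6-C3 forms and S5-C9 forms, leaving C9 with its methyl group, the methylene carbon, C3 and S5 as neighbours. We call this the methyl-bearing carbon at sulfur path. The other pairing gives `c1ccc([C:6]#[N+:2][S-:5])cc1.C[C:9]1=[CH:3]C1>>C[C@:9]12C[C@H:3]1[S:5][N:2]=[C:6]2c1ccccc1`. Here C6-C9 forms and S5-C3 forms, and C3 keeps its hydrogen beside the new bond to S5. This is the methyl-bearing carbon at carbon path.

We have three questions on the board. How far have the new bonds come at each transition state? How high is each barrier above the shared pair of molecules? And which atoms carry a different charge at the two saddle points?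

We take the bonds now. The charges are IAO charges and the bond orders are of Wiberg's kind, in the IAO basis, at B3LYP-D3(BJ)/def2-SVP. In the calculation, C6-C3 has made 20% of its change in bond order at the transition state of the methyl-bearing carbon at sulfur path, and S5-C9 has made 18% of its change in bond order. Now we turn to the other pairing: C6-C9 has made 20% of its change in bond order at the transition state of the methyl-bearing carbon at carbon path, and S5-C3 has made 21% of its change in bond order. How do these last two bonds stand against each other? At the transition state of the methyl-bearing carbon at carbon path, S5-C3 and C6-C9 are about equally far along. And where along each path does the saddle point lie? The transition state is early in both paths.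

Next come the heights, and we fix the convention for them. What follows is electronic energy at ωB97M-V/def2-TZVP on geometries from B3LYP-D3(BJ)/def2-SVP in the gas phase, with each barrier counted from the separated molecules, wherever nothing else is named. Setting the two saddle points side by side, from the methyl-bearing carbon at carbon path to the methyl-bearing carbon at sulfur path the barrier in electronic energy above the separated molecules at ωB97M-V/def2-TZVP//B3LYP-D3(BJ)/def2-SVP in the gas phase goes down by 1.2 kcal/mol, from 6.9 kcal/mol to 5.7 kcal/mol. The methyl-bearing carbon at sulfur path is favoured over the methyl-bearing carbon at carbon path, of the paths computed.

What sets the two transition states apart? We start with C6, the carbon that gains a new bond on either path. The charge on C6 at the transition state of the methyl-bearing carbon at carbon path, 0.11 e, and that at the transition state of the methyl-bearing carbon at sulfur path, 0.12 e, are about the same. Then we look at the far end of the chain: the charge on S5 at the transition state of the methyl-bearing carbon at sulfur path, -0.01 e, is more negative than that at the transition state of the methyl-bearing carbon at carbon path, 0.03 e. The two alkene carbons remain. The computed charges come out as -0.21 e on C3 at the transition state of the methyl-bearing carbon at sulfur path and 0.04 e on C9. The same two atoms in the other pairing show -0.15 e on C3 at the transition state of the methyl-bearing carbon at carbon path and -0.03 e on C9.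

And what of the two fused products on the right of the board? The reaction energy in electronic energy between the separate, relaxed molecules of the two sides at ωB97M-V/def2-TZVP//B3LYP-D3(BJ)/def2-SVP in the gas phase on the methyl-bearing carbon at carbon path, -75.8 kcal/mol, is higher than that on the methyl-bearing carbon at sulfur path, -77.3 kcal/mol. We write a second pair of barriers on the board: the barrier in electronic energy above the separated molecules at B3LYP-D3(BJ)/def2-SVP in the gas phase on the methyl-bearing carbon at sulfur path, 1.9 kcal/mol, is lower than that on the methyl-bearing carbon at carbon path, 3.2 kcal/mol.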